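The forecaster thought at once of a ring closure in which four carbons of one molecule meet two carbons of the other. As drawn, the reaction is `Cl[C:2]1=[CH:1][CH:4]=[CH:5]CC1.O=C[CH:9]=[CH2:6]>>O=C[C@H:9]1[C@@:2]2(Cl)CC[C@H:5]([CH:4]=[CH:1]2)[CH2:6]1`. C2-C9 forms and C5-C6 forms, and the product carries a bridged pair of rings with the chlorine still on C2 and the aldehyde group on C9.

Which end would close with more ease? The forecaster reasoned that the aldehyde group on C9 should pull electron density out of the alkene, so that C6 should be its more reactive end. It reasoned that the chlorine on C2 should leave the unsubstituted C5 as the more nucleophilic end of the four-carbon unit. The forecaster concluded that C5-C6 should be the shorter contact at the saddle point and that C2-C9 should be the longer one, since C2-C9 would join two substituted carbons.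

How high would the climb be, and where on the path would its top lie? The forecaster argued that locking two molecules into one should cost entropy, and that this cost should add to the height of the climb. It expected an early saddle point, with both new contacts still long against their final values.

Now the calculation, beginning with names: partner A is `Cl[C:2]1=[CH:1][CH:4]=[CH:5]CC1`, which bears C1, C2, C4 and C5, and partner B is `[CH2:6]=[CH:9]C=O`, which bears C6 and C9. The reacting atoms form a ring of six atoms at the saddle point, in the exo arrangement, with the aldehyde carbonyl group s-cis to the C6-C9 double bond, and the optimised structure has a single imaginary frequency of 435i cm-1.

How long is the contact between the unsubstituted ends? The optimised saddle point shows a C5-C6 distance of 2.07 Å at the transition state. On this length, the forecast of 2.08 Å for C5-C6 is 0.01 Å longer than the calculated value and counts as a hit. The path then carries this pair of atoms on to a C5-C6 distance of 1.55 Å at the product end of the path.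

And the contact between the chlorine-bearing carbon and the carbon next to the aldehyde group? Here the geometry has a C2-C9 distance of 2.57 Å at the transition state. The forecast of 2.48 Å for C2-C9 is 0.09 Å shorter than the calculated value and counts as a hit. In the vibration that crosses the saddle, C5-C6 makes up 75% of the stretching of the two forming bonds in the imaginary mode.

How far have the bonds come at that point? One convention is needed: by bond order is meant the Wiberg bond order in the IAO basis, by charge the IAO charge, at B3LYP-D3(BJ)/def2-SVP. On that scale, C5-C6 has made 46% of its change in bond order at the transition state, while C2-C9 has made 22% of its change in bond order. Across the pair, the two forming bonds have made 34% of their change in bond order on average. As to the place of the saddle on the path, the blind forecast that the transition state would be early holds: the saddle point is early.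

Which way does charge move between the two molecules? Among the frontier orbitals, the gap from the HOMO of partner A to the LUMO of partner B at B3LYP-D3(BJ)/def2-SVP, 3.8 eV, is smaller than the gap from the HOMO of partner B to the LUMO of partner A at B3LYP-D3(BJ)/def2-SVP, 6.1 eV. At the saddle point itself, partner A has given up 0.15 e of charge at the transition state.

What does the climb cost? The convention for energies comes before any of them: unless something else is named, an energy here is a free energy (harmonic, 1 atm) at ωB97M-V/def2-TZVP on geometries from B3LYP-D3(BJ)/def2-SVP in the gas phase, and a barrier is counted from the separated molecules. Splitting the electronic part into what each molecule pays and what the pair gets back, the 19.5 kcal/mol of electronic energy to distort partner A, the 10.8 kcal/mol of electronic energy to distort partner B and the electronic interaction energy of -20.4 kcal/mol between them add up to the barrier of 9.9 kcal/mol in electronic energy above the separated molecules at B3LYP-D3(BJ)/def2-SVP in the gas phase.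

Does a surrounding medium change this? In the polar case, going from the gas phase to the SMD (solvation model based on density) continuum model of acetonitrile at B3LYP-D3(BJ)/def2-SVP, in electronic energy, raises the barrier, counted from the separated molecules, by 1.5 kcal/mol. In the other medium, going from the gas phase to the SMD (solvation model based on density) continuum model of toluene at B3LYP-D3(BJ)/def2-SVP, in electronic energy, raises the barrier, counted from the separated molecules, by 1.4 kcal/mol.

Where does the path end? Ring closure leads to a reaction energy of -18.4 kcal/mol in free energy (harmonic, 1 atm) between the separate, relaxed molecules of the two sides at ωB97M-V/def2-TZVP//B3LYP-D3(BJ)/def2-SVP in the gas phase.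

What remains is the height of the saddle in free energy, for which the calculation finds a 33.9 kcal/mol barrier in free energy (harmonic, 1 atm) above the separated molecules at ωB97M-V/def2-TZVP//B3LYP-D3(BJ)/def2-SVP in the gas phase. Against that number, the blind forecast of 31.5 kcal/mol for the barrier in free energy (harmonic, 1 atm) above the separated molecules at ωB97M-V/def2-TZVP//B3LYP-D3(BJ)/def2-SVP in the gas phase lies 2.4 kcal/mol under the calculated value.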